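Student: How high is the barrier of this step, and how far does that number differ from one level of theory to another?

Tutor: Let us begin with what the drawing tells us. As drawn, the reaction is `CC(=O)[C:7]#[N+:8][O-:5].C/[CH:1]=[CH:9]/[N+](=O)[O-]>>CC(=O)[C:7]1=[N:8][O:5][C@H:9]([N+](=O)[O-])[C@H:1]1C`. On the left, C7 carries an acetyl group and is triply bonded to N8, and N8 carries O5. N8 has the formal positive charge and O5 the formal negative one. In the second molecule, C1 carries a methyl group, C9 carries a nitro group, and a double bond joins C1 and C9. On the right, C7 is joined to C1 and O5 to C9, so a ring of five atoms closes: C7, N8, O5, C9 and C1. Two bonds form, C7-C1 and O5-C9. C1-C9 drops to a single bond, and C7-N8 is drawn as a double bond in the product. The step drawn here, read from left to right, is a 1,3-dipolar cycloaddition of a nitrile oxide to an alkene.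

The saddle point and the minima on both sides were optimised at B3LYP-D3(BJ)/def2-SVP, and every other level here is a single point on that set of geometries. Two questions are open. How high is the saddle point above the two molecules, and how much energy separates the two sides? Then, what does each other level give?

The level is B3LYP-D3(BJ)/def2-SVP in the gas phase and the energies are given in electronic energy, unless something else is named; a barrier is counted from the separated molecules. The step has a barrier of 5.3 kcal/mol in electronic energy above the separated molecules at B3LYP-D3(BJ)/def2-SVP in the gas phase. Across the whole step there is a reaction energy in electronic energy between the separate, relaxed molecules of the two sides at B3LYP-D3(BJ)/def2-SVP in the gas phase that comes to -44.6 kcal/mol.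

Now take the level that keeps the basis set of the geometry's level and brings in another functional. It gives a barrier of 5.4 kcal/mol in electronic energy above the separated molecules at PBE0-D3(BJ)/def2-SVP//B3LYP-D3(BJ)/def2-SVP in the gas phase. For the two sides it has a reaction energy in electronic energy between the separate, relaxed molecules of the two sides at PBE0-D3(BJ)/def2-SVP//B3LYP-D3(BJ)/def2-SVP in the gas phase that comes to -51.2 kcal/mol. In electronic energy in the gas phase, the change from B3LYP-D3(BJ)/def2-SVP to PBE0-D3(BJ)/def2-SVP//B3LYP-D3(BJ)/def2-SVP moves the barrier, counted from the separated molecules, by 0.1 kcal/mol, which counts as about the same.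

One functional comes next, with two basis sets. The first pairing gives a barrier of 8.6 kcal/mol in electronic energy above the separated molecules at M06-2X/6-31G(d)//B3LYP-D3(BJ)/def2-SVP in the gas phase. Its energy for the whole step is a reaction energy in electronic energy between the separate, relaxed molecules of the two sides at M06-2X/6-31G(d)//B3LYP-D3(BJ)/def2-SVP in the gas phase that comes to -55.8 kcal/mol. In electronic energy in the gas phase, the change from B3LYP-D3(BJ)/def2-SVP to M06-2X/6-31G(d)//B3LYP-D3(BJ)/def2-SVP raises the barrier, counted from the separated molecules, by 3.3 kcal/mol.

What does the second basis set give? Here the step has a barrier of 10.4 kcal/mol in electronic energy above the separated molecules at M06-2X/6-311+G(d,p)//B3LYP-D3(BJ)/def2-SVP in the gas phase. The two sides are separated by a reaction energy in electronic energy between the separate, relaxed molecules of the two sides at M06-2X/6-311+G(d,p)//B3LYP-D3(BJ)/def2-SVP in the gas phase that comes to -52.1 kcal/mol. In electronic energy in the gas phase, the change from B3LYP-D3(BJ)/def2-SVP to M06-2X/6-311+G(d,p)//B3LYP-D3(BJ)/def2-SVP raises the barrier, counted from the separated molecules, by 5.1 kcal/mol.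

Two levels remain, each with a functional of its own and a basis set of its own. The first of them yields a barrier of 11.0 kcal/mol in electronic energy above the separated molecules at ωB97X-D/6-311+G(d,p)//B3LYP-D3(BJ)/def2-SVP in the gas phase. For the whole step it has a reaction energy in electronic energy between the separate, relaxed molecules of the two sides at ωB97X-D/6-311+G(d,p)//B3LYP-D3(BJ)/def2-SVP in the gas phase that comes to -49.2 kcal/mol. In electronic energy in the gas phase, the change from B3LYP-D3(BJ)/def2-SVP to ωB97X-D/6-311+G(d,p)//B3LYP-D3(BJ)/def2-SVP raises the barrier, counted from the separated molecules, by 5.7 kcal/mol.

The last level yields a barrier of 10.3 kcal/mol in electronic energy above the separated molecules at ωB97M-V/def2-TZVP//B3LYP-D3(BJ)/def2-SVP in the gas phase. Between the two sides it has a reaction energy in electronic energy between the separate, relaxed molecules of the two sides at ωB97M-V/def2-TZVP//B3LYP-D3(BJ)/def2-SVP in the gas phase that comes to -52.8 kcal/mol. In electronic energy in the gas phase, the change from B3LYP-D3(BJ)/def2-SVP to ωB97M-V/def2-TZVP//B3LYP-D3(BJ)/def2-SVP raises the barrier, counted from the separated molecules, by 5.0 kcal/mol.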